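`COc1ccc([C@H:1]([O:5][CH:6]=[CH2:4])[CH:7]=[CH2:9])cc1`

Notes on this one, starting from the drawing. C1 bears a para-methoxyphenyl group and a hydrogen, and it is joined to O5 and to the vinyl carbon C7, whose terminal carbon is C9. O5 also carries a second vinyl unit, C6 double-bonded to the terminal C4. The reaction as drawn: `COc1ccc([C@H:1]([O:5][CH:6]=[CH2:4])[CH:7]=[CH2:9])cc1>>COc1ccc(/[CH:1]=[CH:7]/[CH2:9][CH2:4][CH:6]=[O:5])cc1`.

The step drawn here, read from left to right, is a Claisen-type [3,3]-sigmatropic rearrangement of an allyl vinyl or allyl aryl ether, sulfide or amine.

C4-C9 forms and O5-C1 breaks. C6-O5 rises to a double bond, C1-C7 rises to a double bond, C4-C6 drops to a single bond and C7-C9 drops to a single bond. The six atoms C1, O5, C6, C4, C9 and C7 make up the ring at the transition state, and its shape is a boat.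

The forecaster reasoned that O5-C1 would break ahead of C4-C9 forming, so that positive character would build on C1. It reasoned that the para-methoxyphenyl group should stabilise that charge and lower the barrier. The forecaster argued that a boat would pay for eclipsing and for poorer orbital alignment than a chair, and that the aryl group would help either shape equally. The forecaster judged that the boat barrier should be its chair estimate plus that penalty. The forecaster expected the new C1-C7 double bond to be conjugated with the aryl ring. It reasoned that this should add to the driving force of trading a vinyl ether for a carbonyl, and that the reaction energy should be more negative than for a plain allyl vinyl ether.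

Now the height of the climb. Energies are given in electronic energy at ωB97M-V/def2-TZVP//B3LYP-D3(BJ)/def2-SVP in the gas phase and a barrier is counted from the reactant at its lowest located minimum, unless something else is named. The calculation gives the step a 34.3 kcal/mol barrier at ωB97M-V/def2-TZVP//B3LYP-D3(BJ)/def2-SVP in the gas phase, in electronic energy, above the reactant at its lowest located minimum. The blind forecast of 28.0 kcal/mol for the barrier in electronic energy above the reactant at its lowest located minimum at ωB97M-V/def2-TZVP//B3LYP-D3(BJ)/def2-SVP in the gas phase proved 6.3 kcal/mol too low.

That is the bare electronic figure, and the other kinds of energy start from it. Zero-point energy is the vibrational energy that a molecule keeps even in its lowest vibrational state. With that term included, the step has a 32.7 kcal/mol barrier at ωB97M-V/def2-TZVP//B3LYP-D3(BJ)/def2-SVP in the gas phase, in electronic energy with zero-point energy, above the reactant at its lowest located minimum. Enthalpy comes next, with a 32.5 kcal/mol barrier at ωB97M-V/def2-TZVP//B3LYP-D3(BJ)/def2-SVP in the gas phase, in enthalpy, above the reactant at its lowest located minimum. The harmonic treatment of free energy brings a 32.8 kcal/mol barrier at ωB97M-V/def2-TZVP//B3LYP-D3(BJ)/def2-SVP in the gas phase, in free energy (harmonic, 1 atm), above the reactant at its lowest located minimum. Treating the low modes after Grimme brings a 32.9 kcal/mol barrier at ωB97M-V/def2-TZVP//B3LYP-D3(BJ)/def2-SVP in the gas phase, in free energy (low modes after Grimme, 1 atm), above the reactant at its lowest located minimum. Changing the standard state gives a 32.8 kcal/mol barrier at ωB97M-V/def2-TZVP//B3LYP-D3(BJ)/def2-SVP in the gas phase, in free energy (harmonic, 1 M), above the reactant at its lowest located minimum and a 32.9 kcal/mol barrier at ωB97M-V/def2-TZVP//B3LYP-D3(BJ)/def2-SVP in the gas phase, in free energy (low modes after Grimme, 1 M), above the reactant at its lowest located minimum.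

Next question: what do other levels make of the same geometries? One set of structures, the saddle point and the minima on both sides as optimised at B3LYP-D3(BJ)/def2-SVP, gives a barrier in electronic energy above the reactant at its lowest located minimum in the gas phase of 26.0 kcal/mol at B3LYP-D3(BJ)/def2-SVP, 25.2 kcal/mol at B3LYP-D3(BJ)/6-31G(d), 35.3 kcal/mol at M06-2X/def2-TZVP, 33.1 kcal/mol at ωB97X-D/def2-TZVP and 34.3 kcal/mol at ωB97M-V/def2-TZVP. Shift by shift, from B3LYP-D3(BJ)/def2-SVP to B3LYP-D3(BJ)/6-31G(d)//B3LYP-D3(BJ)/def2-SVP the barrier, counted from the reactant at its lowest located minimum, moves by 0.8 kcal/mol: the two values count as about the same; both barriers are in electronic energy in the gas phase. Then, from B3LYP-D3(BJ)/def2-SVP to M06-2X/def2-TZVP//B3LYP-D3(BJ)/def2-SVP the barrier, counted from the reactant at its lowest located minimum, rises by 9.3 kcal/mol; both barriers are in electronic energy in the gas phase. And from B3LYP-D3(BJ)/def2-SVP to ωB97X-D/def2-TZVP//B3LYP-D3(BJ)/def2-SVP the barrier, counted from the reactant at its lowest located minimum, rises by 7.1 kcal/mol; both barriers are in electronic energy in the gas phase.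

Last, where the step leads. The path ends with a reaction energy of -21.5 kcal/mol at B3LYP-D3(BJ)/def2-SVP in the gas phase, in electronic energy, between the minima at the two ends of the path. The same path has a reaction energy of -20.3 kcal/mol at ωB97M-V/def2-TZVP//B3LYP-D3(BJ)/def2-SVP in the gas phase, in electronic energy, between the minima at the two ends of the path. The two species have a reaction energy of -19.6 kcal/mol at ωB97M-V/def2-TZVP//B3LYP-D3(BJ)/def2-SVP in the gas phase, in electronic energy, between the reactant and the product, each at its lowest located minimum. The blind forecast of -22.0 kcal/mol for the reaction energy in electronic energy between the reactant and the product, each at its lowest located minimum at ωB97M-V/def2-TZVP//B3LYP-D3(BJ)/def2-SVP in the gas phase proved 2.4 kcal/mol too low.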